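Question: which bonds are made and broken in `C[C@@H:9]([CH3:8])[Se@@:6](c1ccc(C(F)(F)F)cc1)=[O:7]>>C[CH:9]=[CH2:8].FC(F)(F)c1ccc([Se:6][OH:7])cc1`, and what stands at the reacting atoms on each side?

As drawn, from left to right, this step is a selenoxide syn elimination.

H8-O7 is the new bond on the product side, while H8-C8 and C9-Se6 are gone. C8-C9, a single bond in the reactant, rises to a double bond in the drawing of the product.

The left side holds one molecule, a selenoxide. Its selenium atom, Se6, has three partners: O7, joined to it by a double bond as drawn; C9, the central carbon of an isopropyl group; and a benzene ring with a trifluoromethyl group at the position para to selenium. The drawing gives Se6 a defined configuration. C9 bears one hydrogen, an unlabelled methyl group and C8. C8 is a methyl carbon with three hydrogens, and H8 is one of them. In the reactant, O7 has Se6 as its sole partner.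

The right side holds two molecules. One is propene: C8 is a methylene end with two hydrogens, and C9 bears one hydrogen and the unlabelled methyl group. The other is a selenenic acid: Se6 has two partners, the benzene ring and O7, joined by a single bond, and its drawing has no configuration mark. O7 carries the former H8 as a hydroxyl group. All three molecules are drawn neutral, with no formal charge on any atom.

Only the level of the energy changes: the geometries are those of B3LYP-D3(BJ)/def2-SVP; by reaction energy is meant the difference between the separate, relaxed molecules of the two sides; all energies are electronic energies in the gas phase.

At M06-2X/def2-TZVP this step's reaction energy is 2.9 kcal/mol; at ωB97M-V/def2-TZVP it is 4.0 kcal/mol; the shift is +1.1 kcal/mol.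

In this class, with 99 steps counted, the shift has a median of +1.0 kcal/mol, eight of ten from +0.6 kcal/mol to +1.4 kcal/mol; among those counted, this step lies inside that span.

On a further step of the class, its reaction energy at M06-2X/def2-TZVP plus 1.0 kcal/mol stands for the one at ωB97M-V/def2-TZVP; the margin is 0.4 kcal/mol (how far the span above reaches from its median); what the margin covers is the shift's spread among the counted steps, not the error of either level.

This step by the rule: 2.9 kcal/mol plus 1.0 kcal/mol comes to 3.9 kcal/mol; the value computed at ωB97M-V/def2-TZVP is 4.0 kcal/mol; the difference, 0.1 kcal/mol, is inside the margin.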